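`Fc1cc(F)cc(-c2cc[c:5]3c(c2)[c:3]([C:1](=[O:2])[O-:7])[n:6][o:9]3)c1`

A: The one position that varies is the carbon of the benzene ring para to C5, and nine groups are tried there: 3,5-difluorophenyl, cyclopentyl, 4-methoxyphenyl, 2-chlorophenyl, phenoxy, 4-(trifluoromethyl)phenyl, 4-cyanophenyl, 3-(trifluoromethyl)phenyl and trifluoroacetyl.

B: Draw me one member before we go on.

A: Take the 3,5-difluorophenyl member: `Fc1cc(F)cc(-c2cc[c:5]3c(c2)[c:3]([C:1](=[O:2])[O-:7])[n:6][o:9]3)c1>>[O:2]=[C:1]=[O:7].Fc1cc(F)cc(-c2cc[c:5]([O-:9])c([C:3]#[N:6])c2)c1`.

B: What do all nine have in common?

A: Each reactant is an anion in which a benzene ring is fused to a five-membered ring, and that five-membered ring holds a nitrogen and an oxygen bonded to each other. C3 of the five-membered ring carries the carboxylate, which is C1 with O2 and O7. N6 sits on C3, and O9 sits on C5.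

B: And what has to happen to that skeleton?

A: Two bonds break, C1-C3 and N6-O9. The five-membered ring opens and the carboxylate leaves. In this member the two sides end as `O=C=O` and `[N:6]#[C:3]c1cc(-c2cc(F)cc(F)c2)cc[c:5]1[O-:9]`. C3-N6 rises to a triple bond, the cyano group of the product, C1-O7 rises to a double bond, and O9 ends as the negatively charged oxygen on C5.

B: Where does the varied group sit relative to those atoms?

A: It is para to C5, which bears O9, and meta to the fusion carbon that bears C3. The group is bonded to none of the reacting atoms, and its link to the ring is drawn alike on both sides. In the product it stands para to the charged oxygen and meta to the cyano group.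

B: How do the nine sort as drawn?

A: By the atom that links the group to the ring. Six members link through a carbon of a second benzene ring. Cyclopentyl links through a saturated ring carbon, phenoxy through an oxygen, and trifluoroacetyl through a carbonyl carbon. The six aryl groups sort again by where their own substituent stands. Three have it para to the link: 4-methoxyphenyl, 4-(trifluoromethyl)phenyl and 4-cyanophenyl. Two have it meta: 3,5-difluorophenyl and 3-(trifluoromethyl)phenyl. One has it ortho: 2-chlorophenyl.

B: Then three things are open. How high is the climb for each group? What does the saddle point look like from member to member? What else moves from one member to the next?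

A: Start with the climb. Unless something else is named, an energy here is an electronic energy at ωB97M-V/def2-TZVP on geometries from B3LYP-D3(BJ)/ma-def2-SVP (with p functions on hydrogen) in a conductor-like polarizable continuum model of acetonitrile and a barrier is counted from the reactant at its lowest located minimum; the geometries were optimised in that medium too. The lowest barrier in electronic energy above the reactant at its lowest located minimum at ωB97M-V/def2-TZVP//B3LYP-D3(BJ)/ma-def2-SVP (with p functions on hydrogen) in a conductor-like polarizable continuum model of acetonitrile in the series is 24.3 kcal/mol, for the trifluoroacetyl member.

B: And the aryl groups?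

A: Taking the para trifluoromethyl and para cyano rings, the barrier in electronic energy above the reactant at its lowest located minimum at ωB97M-V/def2-TZVP//B3LYP-D3(BJ)/ma-def2-SVP (with p functions on hydrogen) in a conductor-like polarizable continuum model of acetonitrile for the 4-(trifluoromethyl)phenyl member, 27.8 kcal/mol, and that for the 4-cyanophenyl member, 27.7 kcal/mol, are about the same.

B: Now a meta-substituted ring beside the saturated link.

A: Here the barrier in electronic energy above the reactant at its lowest located minimum at ωB97M-V/def2-TZVP//B3LYP-D3(BJ)/ma-def2-SVP (with p functions on hydrogen) in a conductor-like polarizable continuum model of acetonitrile for the 3,5-difluorophenyl member, 27.8 kcal/mol, is lower than that for the cyclopentyl member, 29.2 kcal/mol.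

B: The ortho chlorine and the oxygen link?

A: For that pair, the barrier in electronic energy above the reactant at its lowest located minimum at ωB97M-V/def2-TZVP//B3LYP-D3(BJ)/ma-def2-SVP (with p functions on hydrogen) in a conductor-like polarizable continuum model of acetonitrile for the 2-chlorophenyl member, 28.2 kcal/mol, and that for the phenoxy member, 28.9 kcal/mol, are about the same.

B: That leaves two aryl groups.

A: The meta trifluoromethyl ring comes out with a barrier of 28.0 kcal/mol in electronic energy above the reactant at its lowest located minimum at ωB97M-V/def2-TZVP//B3LYP-D3(BJ)/ma-def2-SVP (with p functions on hydrogen) in a conductor-like polarizable continuum model of acetonitrile for the 3-(trifluoromethyl)phenyl member. The para methoxy ring has a barrier of 28.5 kcal/mol in electronic energy above the reactant at its lowest located minimum at ωB97M-V/def2-TZVP//B3LYP-D3(BJ)/ma-def2-SVP (with p functions on hydrogen) in a conductor-like polarizable continuum model of acetonitrile for the 4-methoxyphenyl member. The nine members span a range of 4.9 kcal/mol between the lowest and the highest value of the barrier in electronic energy above the reactant at its lowest located minimum at ωB97M-V/def2-TZVP//B3LYP-D3(BJ)/ma-def2-SVP (with p functions on hydrogen) in a conductor-like polarizable continuum model of acetonitrile in the series.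

B: On to the saddle point. How long is N6-O9 there, member by member?

A: In rising order of the length of N6-O9 at the transition state: the trifluoroacetyl member, 2.06 Å; the 3,5-difluorophenyl member, 2.11 Å, and the 4-(trifluoromethyl)phenyl member, 2.11 Å, and the 4-cyanophenyl member, 2.11 Å, and the 2-chlorophenyl member, 2.12 Å, and the 3-(trifluoromethyl)phenyl member, 2.12 Å, and the phenoxy member, 2.12 Å, and the 4-methoxyphenyl member, 2.13 Å, and the cyclopentyl member, 2.14 Å, about the same.

B: And the other breaking bond, in the two members with the non-aryl carbon links?

A: The optimised structures have C1-C3 measuring 1.76 Å at the transition state of the trifluoroacetyl member, and beside it C1-C3 measuring 1.81 Å at the transition state of the cyclopentyl member.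

B: Lengths alone leave me short of a measure. What else can you give for the saddle point?

A: The bond orders are of Wiberg's kind, in the IAO basis, at B3LYP-D3(BJ)/ma-def2-SVP (with p functions on hydrogen). On that footing, the transition state is central in all nine members.

B: How far has each bond come in the trifluoroacetyl member?

A: C1-C3 has made 40% of its change in bond order at the transition state of the trifluoroacetyl member, and N6-O9 has made 63% of its change in bond order.

B: And in the cyclopentyl member?

A: C1-C3 has made 46% of its change in bond order at the transition state of the cyclopentyl member, and N6-O9 has made 68% of its change in bond order.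

B: Does the same ordering of the two bonds appear in an aryl member?

A: Yes, at the transition state of the 4-cyanophenyl member, C1-C3 is less advanced than N6-O9.

B: Now the reaction energies, group by group.

A: The para-substituted rings come first. The calculation has a reaction energy of -23.9 kcal/mol in electronic energy between the separate, relaxed molecules of the two sides at ωB97M-V/def2-TZVP//B3LYP-D3(BJ)/ma-def2-SVP (with p functions on hydrogen) in a conductor-like polarizable continuum model of acetonitrile for the 4-cyanophenyl member. Beside it stands a reaction energy of -23.5 kcal/mol in electronic energy between the separate, relaxed molecules of the two sides at ωB97M-V/def2-TZVP//B3LYP-D3(BJ)/ma-def2-SVP (with p functions on hydrogen) in a conductor-like polarizable continuum model of acetonitrile for the 4-(trifluoromethyl)phenyl member. Then comes a reaction energy of -22.4 kcal/mol in electronic energy between the separate, relaxed molecules of the two sides at ωB97M-V/def2-TZVP//B3LYP-D3(BJ)/ma-def2-SVP (with p functions on hydrogen) in a conductor-like polarizable continuum model of acetonitrile for the 4-methoxyphenyl member.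

B: The meta and ortho rings?

A: The two meta cases show a reaction energy of -23.7 kcal/mol in electronic energy between the separate, relaxed molecules of the two sides at ωB97M-V/def2-TZVP//B3LYP-D3(BJ)/ma-def2-SVP (with p functions on hydrogen) in a conductor-like polarizable continuum model of acetonitrile for the 3,5-difluorophenyl member, and a reaction energy of -23.3 kcal/mol in electronic energy between the separate, relaxed molecules of the two sides at ωB97M-V/def2-TZVP//B3LYP-D3(BJ)/ma-def2-SVP (with p functions on hydrogen) in a conductor-like polarizable continuum model of acetonitrile for the 3-(trifluoromethyl)phenyl member. The ortho case shows a reaction energy of -22.9 kcal/mol in electronic energy between the separate, relaxed molecules of the two sides at ωB97M-V/def2-TZVP//B3LYP-D3(BJ)/ma-def2-SVP (with p functions on hydrogen) in a conductor-like polarizable continuum model of acetonitrile for the 2-chlorophenyl member.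

B: And the three other links?

A: The oxygen link has a reaction energy of -22.0 kcal/mol in electronic energy between the separate, relaxed molecules of the two sides at ωB97M-V/def2-TZVP//B3LYP-D3(BJ)/ma-def2-SVP (with p functions on hydrogen) in a conductor-like polarizable continuum model of acetonitrile for the phenoxy member. The saturated ring has a reaction energy of -21.3 kcal/mol in electronic energy between the separate, relaxed molecules of the two sides at ωB97M-V/def2-TZVP//B3LYP-D3(BJ)/ma-def2-SVP (with p functions on hydrogen) in a conductor-like polarizable continuum model of acetonitrile for the cyclopentyl member. The carbonyl link has a reaction energy of -30.1 kcal/mol in electronic energy between the separate, relaxed molecules of the two sides at ωB97M-V/def2-TZVP//B3LYP-D3(BJ)/ma-def2-SVP (with p functions on hydrogen) in a conductor-like polarizable continuum model of acetonitrile for the trifluoroacetyl member.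

B: Does the reaction energy go along with the barrier here?

A: Among the nine members, in every pair that differs in both, the lower barrier in electronic energy above the reactant at its lowest located minimum at ωB97M-V/def2-TZVP//B3LYP-D3(BJ)/ma-def2-SVP (with p functions on hydrogen) in a conductor-like polarizable continuum model of acetonitrile goes with the lower reaction energy between the separate, relaxed molecules of the two sides.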